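`O=c1o[cH:2][cH:6][cH:8][c:7]1C(F)(F)F.FC(F)(F)[C:1]#[CH:9]>>O=C1O[C@H:2]2[CH:6]=[CH:8][C@:7]1(C(F)(F)F)[CH:9]=[C:1]2C(F)(F)F`

`O=c1o[cH:2][cH:6][cH:8][c:7]1C(F)(F)F.c1coc([C:1]#[CH:9])n1>>O=C1O[C@@H:2]2[CH:6]=[CH:8][C@@:7]1(C(F)(F)F)[CH:9]=[C:1]2c1ncco1`

As drawn, from left to right, either reaction is a Diels-Alder reaction of a 2-pyrone with an alkyne.

The trifluoromethyl member and the oxazol-2-yl member start from the same pyrone. It is a six-membered ring of five carbons and one oxygen, with a carbonyl group on the carbon next to the ring oxygen. From that oxygen the ring runs through C2, C6, C8 and C7 and back to the carbonyl carbon, and C7 carries a trifluoromethyl group. The partner in each member is a terminal alkyne: C9 carries a hydrogen and C1 carries the substituent.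

The bond changes are the same in both members. Two bonds form, C7-C9 and C2-C1, and no bond breaks as drawn. C8-C6 rises to a double bond, while C7-C8 and C6-C2 each drops to a single bond. C9-C1 is a triple bond in the alkyne and a double bond in the product.

The one group that differs sits on C1, an atom of the new bond C2-C1. In the trifluoromethyl member it is a second trifluoromethyl group. In the oxazol-2-yl member it is a five-membered ring holding one oxygen and one nitrogen, joined to C1 through the carbon between those two.

Each product is a bridged bicycle with C2 and C7 at the bridgeheads. Three two-atom bridges link them: the ring oxygen with the carbonyl carbon, C6 with C8, and C1 with C9.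

Electronic energy and the gas phase apply to every barrier here; one set of geometries, from B3LYP-D3(BJ)/def2-SVP, serves both levels; no lower barrier is named where the two lie within 1.0 kcal/mol; a barrier means, for both members, the height above the separated molecules.

At B3LYP-D3(BJ)/def2-SVP the calculation gives 14.3 kcal/mol for the trifluoromethyl member and 13.5 kcal/mol for the oxazol-2-yl member; at 0.8 kcal/mol apart the two are too close to call.

The trifluoromethyl member comes to a barrier of 19.0 kcal/mol at B3LYP-D3(BJ)/def2-TZVP, the oxazol-2-yl member to one of 17.9 kcal/mol; the oxazol-2-yl member's is the lower by 1.1 kcal/mol.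

Between B3LYP-D3(BJ)/def2-SVP and B3LYP-D3(BJ)/def2-TZVP the two barriers move by +4.7 kcal/mol (the trifluoromethyl member) and +4.4 kcal/mol (the oxazol-2-yl member); the gap between the two, counted as the oxazol-2-yl member's barrier less the trifluoromethyl member's, changes from -0.8 kcal/mol to -1.1 kcal/mol, by 0.3 kcal/mol.

Across 533 counted pairs of 315 reactions in this class, barriers move by 3.7 kcal/mol in the median, gaps by 0.5 kcal/mol, each taken without its sign; in eight of ten pairs the gap moves by 1.0 kcal/mol at most; of the 344 pairs whose gap is called at B3LYP-D3(BJ)/def2-SVP, the order at B3LYP-D3(BJ)/def2-TZVP is the same in 296, the reverse in none and too close to call in 48; this pair is one of those counted.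

With a further pair of the class in view, what the gap is at B3LYP-D3(BJ)/def2-SVP serves as the estimate at B3LYP-D3(BJ)/def2-TZVP, and eight of ten stay within 1.0 kcal/mol of that; a barrier by itself moves by 3.7 kcal/mol in the median, at least twice as far as a gap (0.5 kcal/mol); these numbers are on the change of level alone, not on how true either level is.

This pair's own move of the gap, 0.3 kcal/mol, lies within the 1.0 kcal/mol that covers eight cases of ten; too close to call at B3LYP-D3(BJ)/def2-SVP, the pair's order is called at B3LYP-D3(BJ)/def2-TZVP: the oxazol-2-yl member has the lower barrier.

How often such an estimate holds was counted on some computed cases of the class; for further cases it may hold less often.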